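At the reactant end of the path, before any bond has started to change, the two molecules are those on the left of this scheme: `c1ccc([C:5]#[N+:6][CH2-:9])cc1.c1coc([C:8]#[CH:3])n1>>c1ccc([C:5]2=[N:6][CH2:9][CH:3]=[C:8]2c2ncco2)cc1`. As drawn, from left to right, this step is a 1,3-dipolar cycloaddition of a nitrile ylide to an alkyne.

What is the nitrile ylide? It is `[CH2-:9][N+:6]#[C:5]c1ccccc1`, a chain of the three atoms C5, N6 and C9 attached to a phenyl group. C5 bears the phenyl group and is joined to N6 by a triple bond as drawn. N6 carries a formal positive charge. C9 is joined to N6 by a single bond, bears two hydrogens and carries a formal negative charge.

What is the alkyne? It is `[CH:3]#[C:8]c1ncco1`, with its triple bond C8-C3 at the end of the molecule. C3 bears one hydrogen. C8 bears an oxazole ring, attached through the ring carbon that lies between the ring oxygen and the ring nitrogen.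

Which bonds must form? Two: C5-C8 forms and C9-C3 forms. Each joins a carbon of the nitrile ylide to a carbon of the alkyne, so C5 meets the substituted alkyne carbon and C9 meets the carbon that bears hydrogen. No bond breaks.

What becomes of the multiple bonds already present? In the product, C8-C3 is drawn as a double bond. The carbon-nitrogen triple bond between C5 and N6 is also drawn as a double bond there. Neither N6 nor C9 carries a formal charge in the product.

What does the product look like? It is `[CH:3]1=[C:8](c2ncco2)[C:5](c2ccccc2)=[N:6][CH2:9]1`, with a five-membered ring that runs through C5, N6, C9, C3 and C8. C9 is the one ring atom with two hydrogens, and it is joined by single bonds to N6 and C3. The new bond C5-C8 is a single bond between the two ring double bonds.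

What sits at the atoms that react? The new bond C5-C8 joins two carbons that each bear a ring substituent: the phenyl group on C5 and the oxazole ring on C8. The new bond C9-C3 joins two carbons whose substituents outside the forming ring are hydrogens alone. N6 stands next to both C5 and C9. In the product, the phenyl group and the oxazole ring sit on neighbouring ring atoms.

How far a bond has come means the share that it has made of its change in Wiberg bond order between the path's two ends; energies are electronic, at B3LYP-D3(BJ)/def2-SVP, in the gas phase, counted from the complex of the two partners. The step has a barrier of 8.2 kcal/mol and a reaction energy of -86.8 kcal/mol. At the saddle point C5-C8 measures 2.54 Å (bond order 0.15) and C9-C3 measures 2.44 Å (bond order 0.22). 18%: so far, on the mean, the two forming bonds have come at the saddle point; over 207 steps of the class, computed alike, the median is 19%, and the middle eight tenths run from 16% to 20%: this step lies inside that span. Halved at the median of their reaction energies, -86.8 kcal/mol, these steps show a median of 18% at the saddle points of the more downhill half and of 19% in the other half: within a point of each other: in this class the two halves do not part; this step is of the more downhill half. Three classes, computed alike and ordered by their median reaction energies, each with that median and, behind it, the median of how far the bonds have come at its saddle points: this step's own class, 207 steps: -86.8 kcal/mol, 19%; 185 steps of the kind a 4 pi electrocyclic ring closure of a pentadienyl cation: -20.9 kcal/mol, 29%; 218 steps of the kind a [1,5]-sigmatropic shift of a silyl group around a cyclopentadiene ring: +1.8 kcal/mol, 51%. On a next step of this step's class allow for 3 points to either side of the class's median: eight of ten or more of its steps lie within that.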